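Read from left to right, the drawing `CC(=O)/[CH:7]=[N+:3](/C)[O-:4].C1C[CH:6]=[CH:2]1>>CC(=O)[C@H:7]1[N:3](C)[O:4][C@H:6]2CC[C@@H:2]12` sets out two molecules and one product. In the left-hand molecule, C7 carries a hydrogen and an acetyl group and is double-bonded to N3. N3 carries a methyl group and a formal positive charge, and its other neighbour, O4, carries a formal negative charge. In the second molecule, C2 and C6 are the double-bonded pair of a four-membered ring, and each has one hydrogen and one ring methylene group as its neighbours. Two bonds form, C7-C2 and O4-C6, so a new five-membered ring closes through C7, N3, O4, C6 and C2, fused to the four-membered ring at C2-C6. On the way to the product, C7-N3 drops to a single bond, and C2-C6 drops to a single bond. As drawn, from left to right, this step is a 1,3-dipolar cycloaddition of a nitrone to an alkene.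

The saddle point and the minima on both sides were optimised at B3LYP-D3(BJ)/def2-SVP, and every other level named below is a single point on those structures. In the optimised saddle point the reacting atoms form a ring of five atoms. The arrangement is exo, with the rest of the alkene's ring pointing away from N3, and the carbonyl group on C7 is s-trans. How high is the barrier to this step, and what does each level of theory give for this same saddle point? The level is B3LYP-D3(BJ)/def2-SVP in the gas phase, the energies are given in electronic energy and a barrier is counted from the separated molecules, unless something else is named.

For the level that located the saddle point, the calculation gives an 8.0 kcal/mol barrier at B3LYP-D3(BJ)/def2-SVP in the gas phase, in electronic energy, above the separated molecules. The first of the single points assigns a 17.2 kcal/mol barrier at B3LYP/6-31G(d)//B3LYP-D3(BJ)/def2-SVP in the gas phase, in electronic energy, above the separated molecules. The next one yields an 11.1 kcal/mol barrier at M06-2X/6-311+G(d,p)//B3LYP-D3(BJ)/def2-SVP in the gas phase, in electronic energy, above the separated molecules. Then comes an 11.1 kcal/mol barrier at PBE0-D3(BJ)/def2-TZVP//B3LYP-D3(BJ)/def2-SVP in the gas phase, in electronic energy, above the separated molecules. The remaining two levels share their name up to the basis set: ωB97X-D/def2-SVP and ωB97X-D/def2-TZVP. The first of this pair returns a 10.1 kcal/mol barrier at ωB97X-D/def2-SVP//B3LYP-D3(BJ)/def2-SVP in the gas phase, in electronic energy, above the separated molecules. The second of the pair returns a 14.5 kcal/mol barrier at ωB97X-D/def2-TZVP//B3LYP-D3(BJ)/def2-SVP in the gas phase, in electronic energy, above the separated molecules.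

What energy does each level assign to the product against the starting molecules? The level of the optimisation yields a reaction energy of -35.3 kcal/mol at B3LYP-D3(BJ)/def2-SVP in the gas phase, in electronic energy, between the separate, relaxed molecules of the two sides. The single points, in the same order, open with a reaction energy of -28.0 kcal/mol at B3LYP/6-31G(d)//B3LYP-D3(BJ)/def2-SVP in the gas phase, in electronic energy, between the separate, relaxed molecules of the two sides. Next stands a reaction energy of -40.7 kcal/mol at M06-2X/6-311+G(d,p)//B3LYP-D3(BJ)/def2-SVP in the gas phase, in electronic energy, between the separate, relaxed molecules of the two sides. Beside it is a reaction energy of -36.9 kcal/mol at PBE0-D3(BJ)/def2-TZVP//B3LYP-D3(BJ)/def2-SVP in the gas phase, in electronic energy, between the separate, relaxed molecules of the two sides. The pair that differs in basis set brings a reaction energy of -42.4 kcal/mol at ωB97X-D/def2-SVP//B3LYP-D3(BJ)/def2-SVP in the gas phase, in electronic energy, between the separate, relaxed molecules of the two sides. Its second member brings a reaction energy of -36.3 kcal/mol at ωB97X-D/def2-TZVP//B3LYP-D3(BJ)/def2-SVP in the gas phase, in electronic energy, between the separate, relaxed molecules of the two sides.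

How large is the shift in the barrier at each single point, measured against the level of the optimisation? Taking the levels in the same order, in electronic energy in the gas phase, the change from B3LYP-D3(BJ)/def2-SVP to B3LYP/6-31G(d)//B3LYP-D3(BJ)/def2-SVP raises the barrier, counted from the separated molecules, by 9.2 kcal/mol. Turning to the next level, in electronic energy in the gas phase, the change from B3LYP-D3(BJ)/def2-SVP to M06-2X/6-311+G(d,p)//B3LYP-D3(BJ)/def2-SVP raises the barrier, counted from the separated molecules, by 3.1 kcal/mol. For the level after it, in electronic energy in the gas phase, the change from B3LYP-D3(BJ)/def2-SVP to PBE0-D3(BJ)/def2-TZVP//B3LYP-D3(BJ)/def2-SVP raises the barrier, counted from the separated molecules, by 3.1 kcal/mol. Within the remaining pair, in electronic energy in the gas phase, the change from B3LYP-D3(BJ)/def2-SVP to ωB97X-D/def2-SVP//B3LYP-D3(BJ)/def2-SVP raises the barrier, counted from the separated molecules, by 2.1 kcal/mol. At the end of the series, in electronic energy in the gas phase, the change from B3LYP-D3(BJ)/def2-SVP to ωB97X-D/def2-TZVP//B3LYP-D3(BJ)/def2-SVP raises the barrier, counted from the separated molecules, by 6.5 kcal/mol.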